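What can be read off the drawing before any energy is asked for? The starting ether is `C[c:9]1[cH:8][cH:1][cH:2][c:11]([O:13][CH2:12][CH:7]=[CH2:6])[cH:3]1`. O13 sits on ring carbon C11 and carries the allyl chain C12, C7, C6. The methyl group sits on C9. C11 has two ring neighbours, C2 and C3. C2 lies between C11 and C1, which bears a hydrogen. C3 lies between C11 and the methyl-bearing C9. The two positions next to the ether carbon are therefore not alike.

Which bonds must change? In every path O13-C12 breaks. In paths 1 and 2 the new bond is C2-C6, giving `[CH2:12]=[CH:7][CH2:6][C@@H:2]1[CH:1]=[CH:8][C:9](C)=[CH:3][C:11]1=[O:13]`. In paths 3 and 4 the bond C3-C6 forms, giving `C=CC[C@@H]1C(=O)C=CC=C1C`. Within each pair the bonds are the same and the shape of the transition state tells the paths apart: chair for path 1 and path 3, boat for path 2 and path 4.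

What would one say from the structures alone? The forecaster reasoned that the methyl group feeds both ring positions about equally, so that the choice between them should come down to room. It expected the allyl chain arriving at C3 to meet the methyl group, so that paths 3 and 4 should each lie above their partners at C2. The forecaster thought that the boat would bring C7 over the ring and eclipse the changing bonds, while the chair should keep them staggered. It judged that the shape should count for more than the neighbouring methyl group. The expected rising order was therefore chair at C2, chair at C3, boat at C2, boat at C3.

To test an order of barriers one has to know what is counted and from where: energies are given in electronic energy at ωB97M-V/def2-TZVP//B3LYP-D3(BJ)/def2-SVP in the gas phase, unless something else is named, and a barrier is counted from the reactant at its lowest located minimum. On the order itself, the blind forecast that the barriers would rise in the order path 1, path 3, path 2 and path 4 holds as far as the calculation tells them apart: in rising order of the barrier in electronic energy above the reactant at its lowest located minimum at ωB97M-V/def2-TZVP//B3LYP-D3(BJ)/def2-SVP in the gas phase: path 3, 39.4 kcal/mol, and path 1, 39.9 kcal/mol, about the same; path 4, 44.2 kcal/mol, and path 2, 44.7 kcal/mol, about the same.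

How far apart are the two chairs? In the calculation, the barrier in electronic energy above the reactant at its lowest located minimum at ωB97M-V/def2-TZVP//B3LYP-D3(BJ)/def2-SVP in the gas phase of path 1 and that of path 3 lie 0.5 kcal/mol apart, which counts as about the same. What does the change of shape amount to at C3? Here the barrier in electronic energy above the reactant at its lowest located minimum at ωB97M-V/def2-TZVP//B3LYP-D3(BJ)/def2-SVP in the gas phase of path 3 lies 4.8 kcal/mol below that of path 4. The whole set spans a range of 5.3 kcal/mol between the lowest and the highest value of the barrier in electronic energy above the reactant at its lowest located minimum at ωB97M-V/def2-TZVP//B3LYP-D3(BJ)/def2-SVP in the gas phase in the series.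

Do the product sides separate the paths? The computed reaction energies stand in rising order of the reaction energy in electronic energy between the separate, relaxed molecules of the two sides at ωB97M-V/def2-TZVP//B3LYP-D3(BJ)/def2-SVP in the gas phase: path 1, 7.3 kcal/mol, and path 2, 7.3 kcal/mol, and path 3, 7.7 kcal/mol, and path 4, 7.7 kcal/mol, about the same.

What do the transition states look like from inside? That needs a definition: charges are IAO charges and bond orders are Wiberg bond orders in the IAO basis, at B3LYP-D3(BJ)/def2-SVP. As to their place along the path, the transition state is central in all four paths. For the chair at C2, O13-C12 has made 68% of its change in bond order at the transition state of path 1, while C2-C6 has made 39% of its change in bond order. For the chair at C3, O13-C12 has made 68% of its change in bond order at the transition state of path 3, and C3-C6 has made 40% of its change in bond order. The boat at C2 is next: O13-C12 has made 73% of its change in bond order at the transition state of path 2, and C2-C6 has made 35% of its change in bond order. In the boat at C3, O13-C12 has made 72% of its change in bond order at the transition state of path 4, and C3-C6 has made 36% of its change in bond order.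

Does the oxygen carry a different charge in chair and boat? The optimised saddle points have -0.45 e on O13 at the transition state of path 1 and -0.46 e on O13 at the transition state of path 2.

Which of the two chairs, then, can be named? Path 3 and path 1 lie too close to name a winner.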